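The ring in which the bonds change is assembled from two molecules, in the reaction `C[CH:4]=[O:6].C/[CH:9]=[C:3](\C)N>>C[C@H:4]1[O:6][C@@H:9](C)[C@:3]1(C)N`. At the saddle point the reacting atoms C3, C4, O6 and C9 form a ring of four atoms. C3 carries a methyl group and the amino group, C9 carries a methyl group and a hydrogen, and C4, the carbon of the carbonyl group, carries a methyl group and a hydrogen. Two bonds form, C3-C4 and C9-O6. C3-C9 drops to a single bond, and C4-O6 drops to a single bond.

The saddle point and the minima on both sides were optimised at B3LYP-D3(BJ)/def2-SVP. Every other level here is a single point on those geometries. Two questions stay open: what barrier does each level give for this step, and how far apart do the levels put it?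

How high is the barrier at the level of the geometry itself? Unless something else is named, an energy here is an electronic energy at B3LYP-D3(BJ)/def2-SVP in the gas phase, and a barrier is counted from the separated molecules. This step has a barrier in electronic energy above the separated molecules at B3LYP-D3(BJ)/def2-SVP in the gas phase that comes to 56.9 kcal/mol.

What does M06-2X/def2-TZVP give for this saddle point, taken as a single point on the same geometries? The step then has a barrier in electronic energy above the separated molecules at M06-2X/def2-TZVP//B3LYP-D3(BJ)/def2-SVP in the gas phase that comes to 59.2 kcal/mol.

And ωB97M-V/def2-TZVP, again as a single point on those geometries? Here the step shows a barrier in electronic energy above the separated molecules at ωB97M-V/def2-TZVP//B3LYP-D3(BJ)/def2-SVP in the gas phase that comes to 57.4 kcal/mol.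

How far does each of these two numbers stand from the number at the geometry's own level? Take them in the same order. For the first of the two single-point levels, set against B3LYP-D3(BJ)/def2-SVP, M06-2X/def2-TZVP//B3LYP-D3(BJ)/def2-SVP raises the barrier, counted from the separated molecules, by 2.3 kcal/mol, both in electronic energy in the gas phase. For the second, set against B3LYP-D3(BJ)/def2-SVP, ωB97M-V/def2-TZVP//B3LYP-D3(BJ)/def2-SVP moves the barrier, counted from the separated molecules, by 0.5 kcal/mol, which counts as about the same, both in electronic energy in the gas phase.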